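In `[CH:3]#[N+:4][O-:9].FC(F)[C:7](C(F)(F)F)=[O:2]>>FC(F)[C@:7]1(C(F)(F)F)[O:9][N:4]=[CH:3][O:2]1`, the carbonyl carbon C7 carries a difluoromethyl group and a trifluoromethyl group, while the carbon C3 of the other molecule carries one hydrogen. The step drawn here, read from left to right, is a 1,3-dipolar cycloaddition of a nitrile oxide to a carbonyl group.

The left side holds two molecules. The nitrile oxide `[CH:3]#[N+:4][O-:9]` is a chain of three heavy atoms, C3, N4 and O9, with a formal positive charge on N4 and a formal negative charge on O9. The ketone `[O:2]=[C:7](C(F)F)C(F)(F)F` has its carbonyl group in C7 and O2. The right side holds one molecule, `FC(F)[C@@:7]1(C(F)(F)F)[O:2][CH:3]=[N:4][O:9]1`, which has a five-membered ring of O2, C3, N4, O9 and C7 and carries no formal charges. Two bonds are new on the product side: C3-O2 forms and O9-C7 forms. No drawn connection of the reactants is gone, but two bonds lose drawn order: C3-N4, a triple bond on the left, is a double bond on the right, and O2-C7 drops to a single bond. In the product, C7 has four different neighbours, namely O2, O9 and the two fluorinated carbons, and it is drawn with one configuration.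

A reaction energy is the difference between the separate, relaxed molecules of the two sides; the two levels differ in how the energy is computed, not in the structures: the geometries are those of B3LYP-D3(BJ)/def2-SVP; the energies are electronic, in the gas phase. This step's reaction energy is -33.9 kcal/mol at B3LYP/def2-SVP and -38.3 kcal/mol at B3LYP-D3(BJ)/def2-SVP: a shift of -4.4 kcal/mol. Among the 73 steps counted for this class, the median shift is -5.1 kcal/mol, with eight of ten between -5.7 kcal/mol and -4.2 kcal/mol; this step, one of those counted, lies inside that span. For a further step of this class, its reaction energy at B3LYP/def2-SVP less 5.1 kcal/mol stands for the one at B3LYP-D3(BJ)/def2-SVP, give or take 0.9 kcal/mol, that span's farthest reach from its median; the margin is on the shift between the two levels alone, not on how accurate either level is. For this step the rule yields -33.9 kcal/mol less 5.1 kcal/mol, that is -39.0 kcal/mol; the value computed at B3LYP-D3(BJ)/def2-SVP is -38.3 kcal/mol; the difference, 0.7 kcal/mol, is inside the margin.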